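`CC(C)(C)[C+]([CH:7]=[CH2:4])/[CH:9]=[CH:3]/Cl`

How high is the climb when the methylene end of this cation, C4, is tied to the chlorine-bearing end, C3? The step is drawn as `CC(C)(C)[C+]([CH:7]=[CH2:4])/[CH:9]=[CH:3]/Cl>>CC(C)(C)C1=[CH:9][C@@H:3](Cl)[CH2:4][CH+:7]1`. The step drawn here, read from left to right, is a 4 pi electrocyclic ring closure of a pentadienyl cation.

In the reactant, the formal positive charge stands on the carbon that carries the tert-butyl group. That carbon also carries two arms. In one arm, C7 is double-bonded to the methylene end C4. In the other, C9 is double-bonded to C3, and C3 bears the chlorine.

One bond forms, C4-C3. The product as drawn has a five-membered ring. Its atoms are the tert-butyl carbon, C9, C3, C4 and C7. C4-C7 drops to a single bond, and so does C9-C3. In the drawing of the product, C9 is double-bonded to the tert-butyl carbon, the formal charge stands on C7, and C3 bears chlorine and hydrogen.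

How far apart are the two ends at the saddle point? The optimised transition state has C4-C3 at 2.10 Å at the transition state, on the way to C4-C3 at 1.54 Å at the product end of the path.

By bond order is meant the Wiberg bond order in the IAO basis, by charge the IAO charge, at B3LYP-D3(BJ)/def2-SVP. How far has each of the three bonds come by then? The same structure carries a C4-C3 bond order of 0.43 at the transition state, alongside a C4-C7 bond order of 1.43 and a C9-C3 bond order of 1.32. C4-C3 stands at 40% of its change in bond order, and the saddle point is central.

Do the two meeting carbons change their charge on the way there? The methylene end starts as C4 with a charge of -0.16 e at the reactant end of the path and appears as C4 with a charge of -0.19 e at the transition state. On the other side, the calculation has C3 with a charge of -0.05 e at the reactant end of the path and C3 with a charge of -0.08 e at the transition state.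

Is there any pause along the way? The path has a single stage.

Now for the height of the climb and the place where the step ends. Unless something else is named, an energy here is a free energy (harmonic, 1 M) at ωB97M-V/def2-TZVP on geometries from B3LYP-D3(BJ)/def2-SVP in the gas phase, and a barrier is counted from the reactant at its lowest located minimum. Closing this ring comes with a barrier in free energy (harmonic, 1 M) above the reactant at its lowest located minimum at ωB97M-V/def2-TZVP//B3LYP-D3(BJ)/def2-SVP in the gas phase that comes to 9.1 kcal/mol. The finished ring stands at the end of the step with a reaction energy in free energy (harmonic, 1 M) between the separate, relaxed molecules of the two sides at ωB97M-V/def2-TZVP//B3LYP-D3(BJ)/def2-SVP in the gas phase that comes to -10.5 kcal/mol.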